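Question: for the rearrangement `CC[C:6]([CH2:2][CH2:9][CH:7]=[CH2:4])=[CH2:8]>>CC[C:6](=[CH2:2])[CH2:8][CH2:4][CH:7]=[CH2:9]`, how high is the barrier, how long are the two changing single bonds at the transition state, and where along the change does that transition state lie?

The forecaster thought on seeing the structures that reactant and product are one and the same compound. Anyone can check this on the drawing: `C=CCCC(=C)CC` stands on both sides of the arrow, and only the labels have moved. C9-C2 breaks. C4-C8 forms. C7-C9 rises to a double bond and C2-C6 rises to a double bond. C4-C7 drops to a single bond and C6-C8 drops to a single bond. The six atoms C2, C6, C8, C4, C7 and C9 make up the ring of reacting atoms, and the ethyl group stands on C6.

From the sameness of the two sides the forecaster reasoned that the bond changes mirror one another and that the transition state should therefore lie midway. It pictured the six carbons as a cyclic array of two three-carbon halves in a chair.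

On the lengths, the forecaster argued that an alkyl group on the middle carbon of one three-carbon unit would favour a tighter, ring-like transition state. It therefore expected both partial bonds to come out somewhat short for this kind of shift. The forecaster held that the two units differ in substitution, so that the two lengths need not be strictly equal. It expected any difference to be very small and guessed the two lengths as essentially equal.

On the barrier, the forecaster reasoned that the chair path of a plain alkyl-substituted diene of this sort should set the enthalpic height. It expected that tying the open chain into a ring would add an entropy cost on top of that. On that reasoning the forecaster committed to one value for the free energy of activation.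

Now the calculation. The saddle point it finds has the reacting atoms in a ring of six atoms, in a chair, and the path has a single stage. The geometry there shows lengths of 2.06 Å for C4-C8 and 2.06 Å for C9-C2 at the transition state. For reference, the breaking bond starts with C9-C2 at 1.54 Å at the reactant end of the path, and the new bond finishes with C4-C8 at 1.54 Å at the product end of the path. The vibrational analysis gives a single imaginary frequency of 534i cm-1, and of the stretching of the two forming and breaking bonds in the imaginary mode, C4-C8 makes up 51%.

How far have the bonds changed at that point? A convention is needed here: the charges are IAO charges and the bond orders are of Wiberg's kind, in the IAO basis, at B3LYP-D3(BJ)/def2-SVP. The calculation gives a C4-C8 bond order of 0.49 at the transition state and a C9-C2 bond order of 0.49. The four bonds of the two three-carbon units can be asked about next. In the unit without the ethyl group the calculation gives a C7-C9 bond order of 1.43 and a C4-C7 bond order of 1.43. In the unit that carries the ethyl group it gives a C2-C6 bond order of 1.40 and a C6-C8 bond order of 1.40. Counted as progress, the two forming and breaking bonds have made 50% of their change in bond order on average. The charges on the four carbons that trade partners can be read as well: the calculation puts -0.25 e on C4 and -0.26 e on C8.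

What remains is the height of the saddle point, and for that the convention on energies has to be fixed: unless something else is named, an energy here is a free energy (harmonic, 1 atm) at ωB97M-V/def2-TZVP on geometries from B3LYP-D3(BJ)/def2-SVP in the gas phase, and a barrier is counted from the reactant at its lowest located minimum. The calculation gives a 36.4 kcal/mol barrier in free energy (harmonic, 1 atm) above the reactant at its lowest located minimum at ωB97M-V/def2-TZVP//B3LYP-D3(BJ)/def2-SVP in the gas phase. For the two sides of the arrow it gives a reaction energy of -0.1 kcal/mol in free energy (harmonic, 1 atm) between the separate, relaxed molecules of the two sides at ωB97M-V/def2-TZVP//B3LYP-D3(BJ)/def2-SVP in the gas phase.

The guesses can now be taken one at a time. On where the saddle point lies: the blind forecast that the transition state would be central holds: the saddle point is central. On the new bond: the blind forecast of 1.96 Å for C4-C8 at the transition state came out 0.10 Å too short, which counts as a hit. On the bond that is given up: the forecast of 1.97 Å for C9-C2 came out 0.09 Å too short, which counts as a hit. On the height: the blind forecast of 33.0 kcal/mol for the barrier in free energy (harmonic, 1 atm) above the reactant at its lowest located minimum at ωB97M-V/def2-TZVP//B3LYP-D3(BJ)/def2-SVP in the gas phase came out 3.4 kcal/mol too low.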